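Same starting structures, two ways to join them. I begin with the pair: `[CH2:7]=[N+:2]=[N-:9]` and `C[C:1]#[C:8]c1ccccc1F`. The molecule `[CH2:7]=[N+:2]=[N-:9]` is a chain of three heavy atoms, with C7 at the methylene end, N2 in the middle and N9 at the terminal position. The molecule `C[C:1]#[C:8]c1ccccc1F` has a triple bond between C1 and C8. C1 carries the methyl group. C8 carries the fluorophenyl ring. The two ends of the chain must land on the two carbons of that triple bond, and I count two ways of doing this.

One way, drawn out: `[CH2:7]=[N+:2]=[N-:9].C[C:1]#[C:8]c1ccccc1F>>C[C:1]1=[C:8](c2ccccc2F)[CH2:7][N:2]=[N:9]1`. This is path 2. C7-C8 forms and N9-C1 forms. The methylene carbon lands on the carbon with the fluorophenyl ring, and N9 lands on the carbon with the methyl group.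

The other way: `[CH2:7]=[N+:2]=[N-:9].C[C:1]#[C:8]c1ccccc1F>>C[C:1]1=[C:8](c2ccccc2F)[N:9]=[N:2][CH2:7]1`. This is path 1. C7-C1 forms and N9-C8 forms. Now the methylene carbon lands on the carbon with the methyl group, and N9 lands on the carbon with the fluorophenyl ring.

I read off what the two products share. Each has a ring of five atoms: C1, C8, C7, N2 and N9. In each, C7-N2 drops to a single bond. In each, the triple bond between C1 and C8 is drawn as a double bond. The difference lies in which end of the chain goes to which carbon. That is the whole fork, and I keep it in front of me.

One definition before I measure anything. By bond order is meant the Wiberg bond order in the IAO basis, at B3LYP-D3(BJ)/def2-SVP.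

Now my open questions. How long are the forming bonds at each transition state? How far has each one come? How high is each barrier, counted from the same pair of molecules? Can the two paths be told apart? I take them one at a time and start with path 2.

At this transition state the reacting atoms form a ring of five atoms. The two contacts I care about are C7 to C8 and N9 to C1. The saddle point shows 2.26 Å for C7-C8 and 2.31 Å for N9-C1 at the transition state of path 2. Distances alone leave the bonding open, so I go to the bond orders. C7-C8 has covered 29% of the way to its product bond order, and N9-C1 has covered 23% of the way to its product bond order. I note both and move on.

Now path 1. The reacting atoms form a ring of five atoms here too. The pairs are different: C7 goes with C1, and N9 goes with C8. This saddle point has 2.18 Å for C7-C1 and 2.45 Å for N9-C8 at the transition state of path 1. Same step as before, bond orders next. C7-C1 has covered 33% of the way to its product bond order, and N9-C8 has covered 19% of the way to its product bond order.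

I have both geometries. Energies are next, and I fix the convention for them. Here the level is ωB97M-V/def2-TZVP//B3LYP-D3(BJ)/def2-SVP in the gas phase, energies are told in electronic energy and a barrier is measured from the separated molecules, save where something else is named. With both saddle points in hand, the barrier in electronic energy above the separated molecules at ωB97M-V/def2-TZVP//B3LYP-D3(BJ)/def2-SVP in the gas phase on path 2, 18.1 kcal/mol, and that on path 1, 18.5 kcal/mol, are about the same.

Now I set the two paths side by side. The barrier in electronic energy above the separated molecules at ωB97M-V/def2-TZVP//B3LYP-D3(BJ)/def2-SVP in the gas phase of path 1 and that of path 2 lie 0.4 kcal/mol apart, which counts as about the same. For the fork I started from, path 2 and path 1 lie too close to name a winner.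

Where do the two saddle points sit along their paths? The transition state is early in both paths.

What about the far side of each path, the two ring products? The reaction energy in electronic energy between the separate, relaxed molecules of the two sides at ωB97M-V/def2-TZVP//B3LYP-D3(BJ)/def2-SVP in the gas phase on path 2, -56.1 kcal/mol, and that on path 1, -55.8 kcal/mol, are about the same.

One more view remains, from the method that built the geometries. The barrier in electronic energy above the separated molecules at B3LYP-D3(BJ)/def2-SVP in the gas phase on path 2, 14.8 kcal/mol, and that on path 1, 15.0 kcal/mol, are about the same.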